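Student: When people quote the barrier of a step, which number do they mean?

Tutor: Let us start with the drawing and come to the numbers slowly. `CO/[C:1]([C:2](C)=[O:6])=[C:7](\C)[CH3:9]>>CO/[C:1](=[C:2](\C)[OH:6])[C:7](C)=[CH2:9]` On the left, O6 is the carbonyl oxygen on C2, and C2 also bears a methyl group. Next to C2 stands C1, which bears the methoxy group and is doubly bonded to C7. C7 carries two methyl groups, and one of them is C9, with H9 among its hydrogens. Reading across to the right, the H9-O6 bond forms and H9-C9 breaks. C9-C7 rises to a double bond, C1-C2 rises to a double bond, C7-C1 drops to a single bond and C2-O6 drops to a single bond.

The step drawn here, read from left to right, is a [1,5] sigmatropic shift of hydrogen from a methyl group, cis to the carbonyl group, to the oxygen of an enone or enal, giving a dienol.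

Three things stay open. How high does the saddle point stand? Which number does it become as the kind of energy changes? From which point is it counted?

What follows is electronic energy at ωB97M-V/def2-TZVP on geometries from B3LYP-D3(BJ)/def2-SVP in the gas phase wherever nothing else is named, with each barrier counted from the reactant at its lowest located minimum. Take the bare electronic energy to begin with: the step has a barrier in electronic energy above the reactant at its lowest located minimum at ωB97M-V/def2-TZVP//B3LYP-D3(BJ)/def2-SVP in the gas phase that comes to 31.8 kcal/mol. Zero-point energy is the next term to bring in, and with it the step has a barrier in electronic energy with zero-point energy above the reactant at its lowest located minimum at ωB97M-V/def2-TZVP//B3LYP-D3(BJ)/def2-SVP in the gas phase that comes to 28.8 kcal/mol. Seen as a shift, going from electronic energy to electronic energy with zero-point energy at B3LYP-D3(BJ)/def2-SVP in the gas phase lowers the barrier, counted from the reactant at its lowest located minimum, by 3.0 kcal/mol. Enthalpy comes next, with a barrier in enthalpy above the reactant at its lowest located minimum at ωB97M-V/def2-TZVP//B3LYP-D3(BJ)/def2-SVP in the gas phase that comes to 28.4 kcal/mol. Put as a shift, going from electronic energy to enthalpy at B3LYP-D3(BJ)/def2-SVP in the gas phase lowers the barrier, counted from the reactant at its lowest located minimum, by 3.4 kcal/mol. Free energy brings us to a barrier in free energy (harmonic, 1 atm) above the reactant at its lowest located minimum at ωB97M-V/def2-TZVP//B3LYP-D3(BJ)/def2-SVP in the gas phase that comes to 29.2 kcal/mol. As a shift, going from electronic energy to free energy (harmonic, 1 atm) at B3LYP-D3(BJ)/def2-SVP in the gas phase lowers the barrier, counted from the reactant at its lowest located minimum, by 2.6 kcal/mol.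

Soft vibrations can be handled differently. In the treatment after Grimme, each vibration's entropy lies between that of a harmonic oscillator and that of a free rotor, the softer the vibration the closer to the rotor, while zero-point energy and enthalpy stay harmonic. That treatment gives the step a barrier in free energy (low modes after Grimme, 1 atm) above the reactant at its lowest located minimum at ωB97M-V/def2-TZVP//B3LYP-D3(BJ)/def2-SVP in the gas phase that comes to 29.3 kcal/mol. The remaining choice is the standard state, which brings a barrier in free energy (harmonic, 1 M) above the reactant at its lowest located minimum at ωB97M-V/def2-TZVP//B3LYP-D3(BJ)/def2-SVP in the gas phase that comes to 29.2 kcal/mol. With the low modes after Grimme, the same choice brings a barrier in free energy (low modes after Grimme, 1 M) above the reactant at its lowest located minimum at ωB97M-V/def2-TZVP//B3LYP-D3(BJ)/def2-SVP in the gas phase that comes to 29.3 kcal/mol.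

Where does the count start? The reactant end of the path is a starting point of its own, and from it the step has a barrier in electronic energy above the minimum at the reactant end of the path at ωB97M-V/def2-TZVP//B3LYP-D3(BJ)/def2-SVP in the gas phase that comes to 31.8 kcal/mol.

And where does the step lead? The step has a reaction energy of 11.7 kcal/mol in electronic energy between the minima at the two ends of the path at ωB97M-V/def2-TZVP//B3LYP-D3(BJ)/def2-SVP in the gas phase. The calculation also gives a reaction energy of 12.7 kcal/mol in electronic energy between the minima at the two ends of the path at B3LYP-D3(BJ)/def2-SVP in the gas phase.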